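What does the transition state of `C[N-:9][N+:7]#[C:3]c1ccc(F)cc1.C[C:8]#[C:2]C=O>>C[n:9]1[n:7][c:3](-c2ccc(F)cc2)[c:8](C)[c:2]1C=O` look like, and how much does it cost to reach it?

The forecaster reasoned straight away that two triple bonds turning into a new ring would release a great deal of energy, and it concluded that the transition state should come early. Let us follow that line of thought slowly, beginning with what the drawing shows. The product as drawn holds a five-membered ring.

As drawn, from left to right, this step is a 1,3-dipolar cycloaddition of a nitrile imine to an alkyne.

Partner A is `C[N-:9][N+:7]#[C:3]c1ccc(F)cc1`, which bears C3, N7 and N9, and partner B is `C[C:8]#[C:2]C=O`, which bears C2 and C8.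

The fluorophenyl group stands on C3 and a methyl group stands on N9. The formyl group stands on C2 and the other methyl group on C8. Two new bonds form, C3-C8 and N9-C2.

The forecaster reasoned that partner A would be electron rich, with its highest occupied orbital largest on C3. It reasoned that the formyl group on C2 would leave partner B electron poor, with its lowest empty orbital largest on C8. The forecaster judged that C3 meeting C8 and N9 meeting C2 would pair the large lobes, and that this match should ease the climb. The forecaster inferred that C3-C8 would be the dominant contact at the transition state, and that N9-C2 would stand longer.

Now let us turn to the calculation. Take the geometry first, as a length is the easiest thing to picture. The optimised structure has a C3-C8 distance of 2.21 Å at the transition state, and the forecast of 2.20 Å for C3-C8 was 0.01 Å too short, which counts as a hit. The carbon-nitrogen contact shows an N9-C2 distance of 2.58 Å, and the forecast of 2.50 Å for N9-C2 was 0.08 Å too short, which counts as a hit. For scale, the end of the path has a C3-C8 distance of 1.42 Å at the product end of the path and an N9-C2 distance of 1.37 Å.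

Lengths are only one way of looking at a bond, so we need a second yardstick. Here it is: by bond order is meant the Wiberg bond order in the IAO basis, by charge the IAO charge, at B3LYP-D3(BJ)/def2-SVP. With that yardstick in hand, how far has each new bond come? The saddle point carries a bond order of 0.28 for C3-C8 at the transition state and a bond order of 0.13 for N9-C2. On average the two forming bonds stand at 15% of their change in bond order, and the blind forecast that the transition state would be early holds: this is an early transition state. The two old triple bonds, for their part, show a bond order of 1.99 for C3-N7 at the transition state and a bond order of 2.46 for C8-C2. The same point has a synchronicity of 0.66 at the transition state.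

What about the motion that carries the system across this point? The structure has a single imaginary frequency of 305i cm-1, and C3-C8 makes up 83% of the stretching of the two forming bonds in the imaginary mode. Along the path the bonds change in one stage, and along the path N9-C2 lags behind C3-C8.

Next, look at where the charge goes. Partner A has given up 0.17 e of charge at the transition state, and partner B has taken up 0.17 e of charge at the transition state. Atom by atom, the path begins with C3 with a charge of -0.07 e at the reactant end of the path, and the saddle point has C3 with a charge of 0.01 e at the transition state. The separate partners also have orbitals to compare, and the gap from the HOMO of partner B to the LUMO of partner A at B3LYP-D3(BJ)/def2-SVP, 5.9 eV, is larger than the gap from the HOMO of partner A to the LUMO of partner B at B3LYP-D3(BJ)/def2-SVP, 4.1 eV. The levels involved include the HOMO of partner A at -5.9 eV at B3LYP-D3(BJ)/def2-SVP and the LUMO of partner B at -1.8 eV at B3LYP-D3(BJ)/def2-SVP.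

That leaves the second part of your question, the cost. What follows is electronic energy at ωB97M-V/def2-TZVP on geometries from B3LYP-D3(BJ)/def2-SVP in the gas phase, with each barrier counted from the complex of the two partners, wherever nothing else is named. Each partner has to be bent into its shape at the saddle point, and the electronic distortion energy of partner A at B3LYP-D3(BJ)/def2-SVP in the gas phase, 8.5 kcal/mol, and that of partner B, 7.5 kcal/mol, are about the same. Against that stands an electronic interaction energy of -17.8 kcal/mol between the two distorted partners at the transition state at B3LYP-D3(BJ)/def2-SVP in the gas phase. Over the whole step, the calculation arrives at a -110.1 kcal/mol reaction energy between the minima at the two ends of the path, in electronic energy at ωB97M-V/def2-TZVP//B3LYP-D3(BJ)/def2-SVP in the gas phase.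

So how high is the climb itself?

On the geometries optimised at B3LYP-D3(BJ)/def2-SVP, the saddle point's and those of the minima on both sides, the barrier in electronic energy above the complex of the two partners in the gas phase comes to 6.3 kcal/mol at B3LYP-D3(BJ)/def2-SVP, 9.0 kcal/mol at M06-2X/6-311+G(d,p), 5.3 kcal/mol at PBE0-D3(BJ)/def2-SVP, 9.3 kcal/mol at ωB97X-D/def2-TZVP and 8.5 kcal/mol at ωB97M-V/def2-TZVP. The blind forecast of 12.0 kcal/mol for the barrier in electronic energy above the complex of the two partners at ωB97M-V/def2-TZVP//B3LYP-D3(BJ)/def2-SVP in the gas phase was 3.5 kcal/mol too high.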